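Let us put the step on the board: `CC1=CC[C@H]([C@@H](C)CC[N@H+:1](Cc2ccccc2)[C@:7](Oc2ccccc2)(OC(C)(C)C)[O-:4])CC1.c1cc[nH:6][c:5](=[O:2])c1>>CC1=CC[C@H]([C@@H](C)CC[N:1](Cc2ccccc2)[C@:7](Oc2ccccc2)(OC(C)(C)C)[OH:4])CC1.c1cc[n:6][c:5]([OH:2])c1`. We begin with the left side. N1 carries a formal positive charge and bears H1, a benzyl group, a chain of carbon atoms and C7. Next to it, C7 holds O4 with its formal negative charge, a phenoxy group and a tert-butoxy group. In the pyridone, N6 bears H6 and sits next to C5, and C5 is doubly bonded to O2.

The drawing shows a proton relay through 2-pyridone that turns a zwitterionic tetrahedral adduct into the neutral form.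

As drawn, O4-H6 forms and H1-O2 forms, while N1-H1 breaks and N6-H6 breaks. So H6 moves from N6 to O4, and H1 moves from N1 to O2. Each of the two molecules gives up one hydrogen and takes up another.

Now we have questions for the board. At the saddle point, is H6 closer to O4 or to N6? Is H1 closer to N1 or to O2? And how do the two carbon-oxygen bonds beside these hydrogens, C7-O4 and O2-C5, stand there?

Throughout, Wiberg bond orders were computed with GFN2-xTB. In the reactant, the two bonds that break show an N1-H1 distance of 1.04 Å at the path's reactant end and N6-H6 at 1.05 Å at the start of the path. The saddle point has an O4-H6 distance of 1.05 Å and H1-O2 at 1.36 Å and N1-H1 at 1.16 Å and N6-H6 at 1.54 Å in the transition structure. On the other side we find O4-H6 at 0.99 Å at the end of the path and H1-O2 at 1.00 Å at the end of the path.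

Let us look at each hydrogen in turn. Around H6 we read a bond order of 0.66 for O4-H6 in the transition structure beside a bond order of 0.19 for N6-H6. Around H1 the figures are a bond order of 0.58 for N1-H1 beside a bond order of 0.30 for H1-O2. For the two carbon-oxygen bonds we have a bond order of 1.08 for C7-O4 and a bond order of 1.33 for O2-C5.

That leaves the energy. How high is the barrier, and where does the step finish? For the energies, the measure is gas-phase free energy (298 K and 1 atm, low modes treated after Grimme), from the starting minimum, where nothing else is named; at the start of the path the molecules form a single complex. Both energies and geometries are those of OrbMol v2 (a neural network potential). For this step the computation returns a barrier that comes to 4.1 kcal/mol. The step closes with a reaction energy of 0.9 kcal/mol between the minima at either end, with the products together as one complex. One starting conformer stands behind the barrier. The potential was built to copy ωB97M-V in def2-TZVPD. A fit to DFT on related steps lowered the energy of the saddle point by three tenths of a kcal/mol.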